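`C[N+:4](=[CH2:9])[CH-:6]/[CH:3]=[C:8](/Cl)[CH3:10]`

Reading this as a synthetic chemist, I start with what hangs on the reacting atoms. N4 carries a methyl group, the methylene end C9 and C6, with the formal plus charge on N4 and the formal minus charge on C6. C6 is joined to C3, C3 is double-bonded to C8, and C8 bears a chlorine and the methyl group C10. H10 is one of the hydrogens of that methyl group. The chain from C10 to C9 runs through C8, C3, C6 and N4.

The step as drawn is `C[N+:4](=[CH2:9])[CH-:6]/[CH:3]=[C:8](/Cl)[CH3:10]>>C[N:4]([CH3:9])/[CH:6]=[CH:3]\[C:8](Cl)=[CH2:10]`. As drawn, from left to right, this step is a [1,6] shift of hydrogen from a methyl group, cis to the dipole on the far carbon of the vinyl group, to the methylene end of a vinyl azomethine ylide, giving an N-methyl-1-aminodiene.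

On the product side, N4 carries two methyl groups, C9 now being the second of them, and C6. C6 is double-bonded to C3, C3 is joined to C8, and C8 bears the chlorine and the methylene carbon C10. The formal charges on N4 and C6 are gone in the product as drawn.

So the drawing asks for these changes. H10-C10 breaks and H10-C9 forms. C10-C8 rises to a double bond, and so does C3-C6. C8-C3 drops to a single bond, and so does N4-C9.

Unless something else is named, an energy here is an electronic energy at B3LYP-D3(BJ)/def2-SVP in the gas phase and a barrier is counted from the minimum at the reactant end of the path. By bond order is meant the Wiberg bond order in the IAO basis.

On the climb, the atom to look at is H10, with its distances to C9 and C10: the point at 24% of the stretch of the path in which the bonds change has an electronic energy at B3LYP-D3(BJ)/def2-SVP in the gas phase of 2.0 kcal/mol above the minimum at the reactant end of the path, with 1.75 Å for H10-C9 (bond order 0.17), 1.16 Å for H10-C10 (0.76).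

How high is the barrier for moving H10 across? The calculation gives a barrier of 3.3 kcal/mol above the minimum at the reactant end of the path, in electronic energy at B3LYP-D3(BJ)/def2-SVP in the gas phase. Right beside it stands a barrier of 6.0 kcal/mol above the minimum at the reactant end of the path, in electronic energy at ωB97M-V/def2-TZVP//B3LYP-D3(BJ)/def2-SVP in the gas phase.

Where does the transition state lie? The transition state comes at 41% of the stretch of the path in which the bonds change. Judged by how far the bond changes have come at the transition state, 34% on average (under 40% early, over 60% late), the transition state is early; the per cent of the stretch says where it lies on the way, which is another measure. The path runs in one stage.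

Then H10 again, between C9 and C10: the point at 76% of the stretch of the path in which the bonds change has an electronic energy at B3LYP-D3(BJ)/def2-SVP in the gas phase of 11.4 kcal/mol below the minimum at the reactant end of the path, with 1.12 Å for H10-C9 (bond order 0.83), 1.76 Å for H10-C10 (0.11).

The point at 76% of that stretch is not the path's end: its energy stands 11.0 kcal/mol above the minimum at the product end of the path. Overall the step has a reaction energy that comes to -22.4 kcal/mol between the minima at the two ends of the path, in electronic energy at B3LYP-D3(BJ)/def2-SVP in the gas phase.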